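The bonds to be made and broken can be read straight off the labels: `C[CH:5]=[C:6]=O.C[CH:2]=[C:8]=O>>C[C@H:5]1[C:6](=O)[C@H:2](C)[C:8]1=O`. C5-C8 forms and C6-C2 forms. No bond breaks outright; instead C5-C6 drops to a single bond and C2-C8 drops to a single bond.

Take the two starting materials one at a time. One molecule, `C[CH:5]=[C:6]=O`, brings C5, which carries a methyl group and a hydrogen and is double-bonded to C6, and C6 is in turn double-bonded to an oxygen. The other, `C[CH:2]=[C:8]=O`, brings C2, which carries a methyl group and a hydrogen and is double-bonded to C8, and C8 is in turn double-bonded to an oxygen. Both molecules are methylketene, so this is one compound reacting with a second copy of itself.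

Now pair the atoms up. The methyl-bearing carbon of each molecule bonds to the carbonyl carbon of the other: C5 to C8, and C2 to C6. Walk round the product, `C[C@H:5]1[C:6](=O)[C@H:2](C)[C:8]1=O`, and you pass C5, C6, C2 and C8 and arrive back at C5, a four-membered ring made only of carbon. The ring alternates: a methyl-bearing carbon, a carbonyl carbon, a methyl-bearing carbon, a carbonyl carbon.

Count the bonds at each atom as a check. C6 and C8 each start with two double bonds and end with one double bond to oxygen and two single bonds in the ring. C5 and C2 each end with four single bonds: to a methyl group, to a hydrogen and to two ring carbons. Each carbon-oxygen double bond is drawn on both sides of the arrow, so the oxygens take on no new partner. No atom carries a formal charge on either side, and the drawing gives the product a defined configuration at C5 and C2.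

No structure was relaxed in a solvent: each number there rests on single points at the gas-phase geometries and is set against the gas phase; energies are electronic, at B3LYP-D3(BJ)/def2-SVP, the barrier counted from the complex of the two partners; 0.5 kcal/mol or less counts as about the same. The calculation finds a barrier of 19.2 kcal/mol in the gas phase for this step. Acetonitrile lowers the barrier by 6.9 kcal/mol in the conductor-like model and lowers it by 7.1 kcal/mol in SMD. Toluene lowers the barrier by 3.7 kcal/mol in the conductor-like model and lowers it by 3.3 kcal/mol in SMD. Acetonitrile leaves the barrier 3.2 kcal/mol below where toluene leaves it, both in the conductor-like model. Charges are IAO charges. As drawn, the labelled atoms are C5 and C2, the methyl-bearing carbons, and C6 and C8, the carbonyl carbons, and at them C5-C8 and C6-C2 form while C5-C6 and C2-C8 drop to a single bond. At the transition state the labelled atoms bear 0.18 e less charge, signs aside, than at the reactant end of the path. In every 100 steps computed alike whose labelled atoms bear over 0.10 e less charge, signs aside, at the transition state, acetonitrile in the conductor-like model lowers the barrier in 31, raises it in 34 and leaves it about the same in 35: this step belongs to the 31 with the lower barrier; in SMD acetonitrile lowers this step's barrier.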